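`C/[C:1](=[N:7]\c1ccco1)[O:8][c:2]1ccccc1`

Two bonds to track, C2-N7 and C2-O8, in `C/[C:1](=[N:7]\c1ccco1)[O:8][c:2]1ccccc1>>C[C:1]([N:7](c1ccco1)[c:2]1ccccc1)=[O:8]`. The step drawn here, read from left to right, is a Chapman rearrangement. C2-N7 is the new bond on the product side, and C2-O8 is gone from it. Left side: the reactant is an imidate. C1 carries a methyl group, a double bond to N7 and a single bond to O8. N7 has one further substituent, a furan ring, attached through the ring carbon next to the ring oxygen. O8 links C1 to C2, and C2 is the ipso carbon of a phenyl ring with no other substituent. Right side: the product is an amide, an isomer of the reactant, with no formal charge on either molecule. N7 is now bonded to three carbons: C1, C2 and the furan ring carbon. O8 is the carbonyl oxygen, bonded to C1 alone. Going from the drawing, O8-C1 rises to a double bond and C1-N7 drops to a single bond. Note for later: O8 and N7 are both attached to C1 in the reactant, one atom apart, and C2 leaves O8 and passes to N7 across that gap. C2 has no hydrogen on either side; its neighbours are two ring carbons plus one heteroatom, O8 on the left and N7 on the right. N7 has no hydrogen on either side as well. By reaction energy is meant the difference between the reactant and the product, each at its lowest located minimum; all energies are electronic energies in the gas phase; both levels are run on one set of geometries, from B3LYP-D3(BJ)/def2-SVP. From B3LYP-D3(BJ)/def2-SVP to B3LYP-D3(BJ)/def2-TZVP this step's reaction energy goes from -14.1 kcal/mol to -13.5 kcal/mol; the shift is +0.6 kcal/mol. Within the class, over 151 counted steps, shifts run from +0.2 kcal/mol to +1.6 kcal/mol in eight cases of ten, with a median of +1.0 kcal/mol; this step is among those counted and lies inside that span. As to a further step of the class, its reaction energy at B3LYP-D3(BJ)/def2-SVP plus 1.0 kcal/mol stands for the one at B3LYP-D3(BJ)/def2-TZVP; the margin is 0.8 kcal/mol, as far as that span reaches from the median; it is the shift's spread that the margin measures: how near either level comes to the true value is another matter. This step by the rule: -14.1 kcal/mol plus 1.0 kcal/mol comes to -13.1 kcal/mol, where B3LYP-D3(BJ)/def2-TZVP gives -13.5 kcal/mol, 0.4 kcal/mol away, inside the margin.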